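The step starts from the drawing: `C[C@H:7]1[C:4](=[O:3])[CH2:9][CH:6]=[C:2]1c1ccc(Br)cc1>>C/[CH:7]=[C:2](/c1ccc(Br)cc1)[CH:6]=[CH2:9].[C-:4]#[O+:3]`.

As drawn, from left to right, this step is a cheletropic loss of carbon monoxide from a cyclic ketone to a diene.

Which groups sit at the reacting atoms? C4 is the carbonyl carbon of the ketone, double-bonded to O3 and joined to C7 and C9. C7 carries a methyl group and one hydrogen, and C9 is a methylene group. C2, next to C7, carries a para-bromophenyl group, and C6 carries one hydrogen.

What is the shape of the reactant? C7, C4, C9, C6 and C2 make up a five-membered ring, and the double bond in that ring is C2-C6.

What comes out of it? One product is carbon monoxide, built from C4 and O3. The other is the diene, an open chain of C7, C2, C6 and C9. C7 is a stereocentre in the reactant and none in the diene.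

Which bonds change? Two bonds break: C7-C4 and C9-C4. C4-O3 rises to the triple bond of carbon monoxide. C7-C2 rises to a double bond, C6-C9 rises to a double bond, and C2-C6 drops to a single bond.

The structures are the gas-phase ones throughout, and a solvent model is laid on them in single-point calculations; the zero of every barrier is the reactant at its lowest located minimum; the barriers told here are electronic energies, all at B3LYP-D3(BJ)/def2-SVP. For this step the calculation gives a barrier of 59.0 kcal/mol in a conductor-like polarizable continuum model of acetonitrile and of 60.2 kcal/mol in the SMD (solvation model based on density) continuum model of acetonitrile: a change of +1.2 kcal/mol. In the class as counted, 453 steps, the shifts centre on a median of +1.3 kcal/mol, with eight of ten inside +1.0 kcal/mol to +2.1 kcal/mol; this step belongs to those counted and lies within that span. As for a further step of this class, to get the barrier in the SMD model of acetonitrile, add 1.3 kcal/mol to the one in the conductor-like model of acetonitrile, the margin being 0.8 kcal/mol, the span's greatest distance from the median; the margin tells how well the one model's barrier can stand in for the other's, nothing on either model's accuracy; with 0.8 kcal/mol of margin on 1.3 kcal/mol, eight cases of ten share the sign of the shift, while its size runs from +1.0 kcal/mol to +2.1 kcal/mol. With this step's own numbers the rule reads 59.0 kcal/mol plus 1.3 kcal/mol, or 60.3 kcal/mol, beside 60.2 kcal/mol computed in the SMD model of acetonitrile; the gap, 0.1 kcal/mol, lies inside the margin; with nothing added the gap would be 1.2 kcal/mol.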